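We start at the board with what is drawn: `[CH3:6][OH:5].C[C:9](C(F)F)=[O:7]>>[CH2:6]=[O:5].C[C@H:9](C(F)F)[OH:7]`. C9 bears a methyl group, a difluoromethyl group and O7, while C6 bears three hydrogens and O5, and O5 bears H5. The step drawn here, read from left to right, is an uncatalysed transfer of two hydrogens from an alcohol to a carbonyl group. Reading across the arrow, the H6-C6 bond breaks and the O5-H5 bond breaks, while H6-C9 forms and H5-O7 forms. In the drawing, C6-O5 rises to a double bond and C9-O7 drops to a single bond.

What would we guess from the drawing alone? The forecaster reasoned that a cyclic transfer with two hydrogens in flight should be costly. It reasoned that the difluoromethyl group should make C9 more electrophilic and should help the hydride approach. The methyl group on C9 was thought to work weakly against that. The forecaster thought the alcohol a poor hydride donor. For the balance of the step, the forecaster expected an uphill oxidation of the alcohol and a downhill reduction of the ketone. The forecaster reasoned that the difluoromethyl group should bring that balance closer to thermoneutral. The forecaster concluded that the step should stay slightly uphill.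

Now we ask how high the saddle point stands. The level is ωB97M-V/def2-TZVP//B3LYP-D3(BJ)/def2-SVP in the gas phase, the energies are given in electronic energy and a barrier is counted from the separated molecules, unless something else is named. For our saddle point the calculation gives a 30.4 kcal/mol barrier at ωB97M-V/def2-TZVP//B3LYP-D3(BJ)/def2-SVP in the gas phase, in electronic energy, above the separated molecules. The blind forecast of 42.0 kcal/mol for the barrier in electronic energy above the separated molecules at ωB97M-V/def2-TZVP//B3LYP-D3(BJ)/def2-SVP in the gas phase lies 11.6 kcal/mol over the calculated value.

Let us walk through the other ways of quoting this same saddle point, one kind of energy at a time. Next on the board comes a 28.0 kcal/mol barrier at ωB97M-V/def2-TZVP//B3LYP-D3(BJ)/def2-SVP in the gas phase, in electronic energy with zero-point energy, above the separated molecules. The enthalpy of activation is the difference in enthalpy between the saddle point and the separated molecules, the heat that has to go in at constant pressure to reach the saddle point. Beside it we write a 26.9 kcal/mol barrier at ωB97M-V/def2-TZVP//B3LYP-D3(BJ)/def2-SVP in the gas phase, in enthalpy, above the separated molecules. The free-energy column opens with a 40.1 kcal/mol barrier at ωB97M-V/def2-TZVP//B3LYP-D3(BJ)/def2-SVP in the gas phase, in free energy (harmonic, 1 atm), above the separated molecules. With the low modes treated after Grimme, the entry is a 40.3 kcal/mol barrier at ωB97M-V/def2-TZVP//B3LYP-D3(BJ)/def2-SVP in the gas phase, in free energy (low modes after Grimme, 1 atm), above the separated molecules. The other standard state brings a 38.2 kcal/mol barrier at ωB97M-V/def2-TZVP//B3LYP-D3(BJ)/def2-SVP in the gas phase, in free energy (harmonic, 1 M), above the separated molecules. Its partner with the low-mode treatment is a 38.4 kcal/mol barrier at ωB97M-V/def2-TZVP//B3LYP-D3(BJ)/def2-SVP in the gas phase, in free energy (low modes after Grimme, 1 M), above the separated molecules.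

Where does the step lead? The path closes with a reaction energy of 4.7 kcal/mol at ωB97M-V/def2-TZVP//B3LYP-D3(BJ)/def2-SVP in the gas phase, in electronic energy, between the minima at the two ends of the path. The geometry level has a reaction energy of 6.7 kcal/mol at B3LYP-D3(BJ)/def2-SVP in the gas phase, in electronic energy, between the minima at the two ends of the path. We also write down a reaction energy of 1.6 kcal/mol at ωB97M-V/def2-TZVP//B3LYP-D3(BJ)/def2-SVP in the gas phase, in electronic energy, between the separate, relaxed molecules of the two sides. The blind forecast of 4.0 kcal/mol for the reaction energy in electronic energy between the separate, relaxed molecules of the two sides at ωB97M-V/def2-TZVP//B3LYP-D3(BJ)/def2-SVP in the gas phase lies 2.4 kcal/mol over the calculated value.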